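`FC(F)(F)/[CH:5]=[CH:2]/[CH:4]=[CH2:1].C/[CH:9]=[CH:8]/C=O`

I look at the groups before anything else. The trifluoromethyl group sits on C5, at one end of the four-carbon chain. C1, at the other end, is a bare methylene. On the partner, the methyl group sits on C9 and the formyl group on C8. I write the step down: `FC(F)(F)/[CH:5]=[CH:2]/[CH:4]=[CH2:1].C/[CH:9]=[CH:8]/C=O>>C[C@H:9]1[CH2:1][CH:4]=[CH:2][C@@H:5](C(F)(F)F)[C@@H:8]1C=O`. The step drawn here, read from left to right, is a Diels-Alder reaction. Two bonds form, C1-C9 and C5-C8, and a ring of six carbons closes. C1-C4 drops to a single bond, C2-C5 drops to a single bond, C9-C8 drops to a single bond, and C4-C2 rises to a double bond.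

What should the substituents do? The forecaster reasoned that the trifluoromethyl group would weaken the diene as electron donor. The forecaster expected the methyl group to slow the addition by pushing density into the double bond. It thought the aldehyde group would be the one real activating feature. The forecaster expected a barrier clearly above that of the unsubstituted parent system. The forecaster expected a strong driving force from trading two pi bonds for two sigma bonds, but it thought the three neighbouring substituted ring carbons would eat part of it.

Now I need an energy. What follows is electronic energy at ωB97M-V/def2-TZVP on geometries from B3LYP-D3(BJ)/def2-SVP in the gas phase, with each barrier counted from the separated molecules, wherever nothing else is named. I take the bare electronic energy as my base, and the calculation gives a barrier that comes to 19.5 kcal/mol above the separated molecules, in electronic energy at ωB97M-V/def2-TZVP//B3LYP-D3(BJ)/def2-SVP in the gas phase. The blind forecast of 25.0 kcal/mol for the barrier in electronic energy above the separated molecules at ωB97M-V/def2-TZVP//B3LYP-D3(BJ)/def2-SVP in the gas phase lies 5.5 kcal/mol over the calculated value.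

I hold the saddle point fixed and change the kind of energy. With zero-point energy I have a barrier that comes to 21.6 kcal/mol above the separated molecules, in electronic energy with zero-point energy at ωB97M-V/def2-TZVP//B3LYP-D3(BJ)/def2-SVP in the gas phase. Enthalpy is next, and I write down a barrier that comes to 20.6 kcal/mol above the separated molecules, in enthalpy at ωB97M-V/def2-TZVP//B3LYP-D3(BJ)/def2-SVP in the gas phase. Then free energy, where I reach a barrier that comes to 35.1 kcal/mol above the separated molecules, in free energy (harmonic, 1 atm) at ωB97M-V/def2-TZVP//B3LYP-D3(BJ)/def2-SVP in the gas phase.

In the treatment after Grimme, each vibration's entropy lies between that of a harmonic oscillator and that of a free rotor, the softer the vibration the closer to the rotor, while zero-point energy and enthalpy stay harmonic. That treatment brings me to a barrier that comes to 35.8 kcal/mol above the separated molecules, in free energy (low modes after Grimme, 1 atm) at ωB97M-V/def2-TZVP//B3LYP-D3(BJ)/def2-SVP in the gas phase.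

One switch remains, the standard state. The harmonic route gives a barrier that comes to 33.2 kcal/mol above the separated molecules, in free energy (harmonic, 1 M) at ωB97M-V/def2-TZVP//B3LYP-D3(BJ)/def2-SVP in the gas phase. The low-mode route gives a barrier that comes to 33.9 kcal/mol above the separated molecules, in free energy (low modes after Grimme, 1 M) at ωB97M-V/def2-TZVP//B3LYP-D3(BJ)/def2-SVP in the gas phase.

Next I keep the geometries and change the method. Level after level on the same structures (the saddle point and the minima on both sides, from B3LYP-D3(BJ)/def2-SVP), the barrier in electronic energy above the separated molecules in the gas phase reads 12.0 kcal/mol at B3LYP-D3(BJ)/def2-SVP, 22.9 kcal/mol at B3LYP/6-31G(d), 17.6 kcal/mol at B3LYP-D3(BJ)/def2-TZVP, 15.7 kcal/mol at ωB97X-D/def2-SVP and 19.5 kcal/mol at ωB97M-V/def2-TZVP. I take the shifts one at a time, from the geometry's own level. In electronic energy in the gas phase, the change from B3LYP-D3(BJ)/def2-SVP to B3LYP/6-31G(d)//B3LYP-D3(BJ)/def2-SVP raises the barrier, counted from the separated molecules, by 10.9 kcal/mol. Next, in electronic energy in the gas phase, the change from B3LYP-D3(BJ)/def2-SVP to B3LYP-D3(BJ)/def2-TZVP//B3LYP-D3(BJ)/def2-SVP raises the barrier, counted from the separated molecules, by 5.6 kcal/mol. Then, in electronic energy in the gas phase, the change from B3LYP-D3(BJ)/def2-SVP to ωB97X-D/def2-SVP//B3LYP-D3(BJ)/def2-SVP raises the barrier, counted from the separated molecules, by 3.7 kcal/mol.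

Where does the step lead? The path ends with a reaction energy that comes to -39.2 kcal/mol between the minima at the two ends of the path, in electronic energy at ωB97M-V/def2-TZVP//B3LYP-D3(BJ)/def2-SVP in the gas phase. The geometry's own level shows a reaction energy that comes to -35.7 kcal/mol between the minima at the two ends of the path, in electronic energy at B3LYP-D3(BJ)/def2-SVP in the gas phase. The separated species show a reaction energy that comes to -43.0 kcal/mol between the separate, relaxed molecules of the two sides, in electronic energy at ωB97M-V/def2-TZVP//B3LYP-D3(BJ)/def2-SVP in the gas phase. The blind forecast of -33.0 kcal/mol for the reaction energy in electronic energy between the separate, relaxed molecules of the two sides at ωB97M-V/def2-TZVP//B3LYP-D3(BJ)/def2-SVP in the gas phase lies 10.0 kcal/mol over the calculated value.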